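Student: For the step `c1ccc(C/[CH:5]=[CH:8]\[CH2:9][O:1][CH:6]=[CH2:3])cc1>>c1ccc(C[C@@H:5]([CH2:3][CH:6]=[O:1])[CH:8]=[CH2:9])cc1`, which bonds have to be made and broken, and how high is its barrier?

Tutor: Two bonds change outright: C3-C5 forms and O1-C9 breaks. To see how they relate, read the reactant along its chain. The end methylene carbon C3 is double-bonded to C6, C6 is bonded to the ether oxygen O1, O1 is bonded to the methylene carbon C9, C9 is bonded to C8, and C8 is double-bonded to C5, which carries the benzyl group. The reactant is an allyl vinyl ether: C3 and C6 make up the vinyl part, and C9, C8 and C5 make up the allyl part. The new bond joins the two ends of this chain, and the bond that is lost stands in its middle.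

Now do the bookkeeping of valences, one atom at a time. O1 gives up its bond to C9 and needs another bond to C6, so C6-O1 rises to a double bond. C6 has to give up one bond to C3 in exchange, so C3-C6 drops to a single bond. On the other side, C9 needs a new bond once the oxygen has gone, so C9-C8 rises to a double bond. C8 gives up one bond to C5, so C8-C5 drops to a single bond, and C5 takes C3 as its new partner. In curved arrows, three pairs of electrons move round the chain, which makes this a Claisen rearrangement.

The drawn product is an aldehyde: O1 is the carbonyl oxygen on C6, and C3 is a methylene carbon between C6 and C5. C8 and C9 now form a vinyl group on C5. C5 bears four different groups, namely hydrogen, benzyl, vinyl and the aldehyde arm, so it is a stereocentre. The phenyl ring and the methylene carbon that ties it to C5 take no part in these changes. At the transition state the six reacting atoms form a ring, and that ring has a chair shape.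

Each number in a solvent rests on single points at the gas-phase geometries, in electronic energy at B3LYP-D3(BJ)/def2-SVP, and is set against the gas phase; the barrier is counted from the minimum at the reactant end of the path; up to 0.5 kcal/mol counts as about the same.

For this rearrangement the calculation finds a barrier of 26.5 kcal/mol in the gas phase.

Acetonitrile lowers the barrier by 0.9 kcal/mol in the conductor-like model and lowers it by 0.4 kcal/mol in SMD: the second counts as about the same as in the gas phase.

Toluene lowers the barrier by 0.4 kcal/mol in the conductor-like model and lowers it by 0.2 kcal/mol in SMD: both count as about the same as in the gas phase.

Between the two solvents in the conductor-like model the barrier differs by 0.5 kcal/mol, which counts as about the same.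

Charges are IAO charges.

The labelled atoms are the six of the chain, C3, C6, O1, C9, C8 and C5, and at them C3-C5 forms, O1-C9 breaks, C6-O1 rises to a double bond, C9-C8 rises to a double bond, C3-C6 drops to a single bond and C8-C5 drops to a single bond.

At the transition state the labelled atoms bear 0.16 e more charge, signs aside, than at the reactant end of the path.

Of every 100 steps computed alike whose labelled atoms bear over 0.10 e more charge, signs aside, at the transition state, acetonitrile in the conductor-like model lowers the barrier in 64, leaves it about the same in 20 and raises it in 16: this step is one of the 64 with the lower barrier; in SMD acetonitrile leaves this step's barrier about the same.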